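Question: how high is the barrier of the step below at each of three levels of theory, and how far do those numbers differ?

The ring of four atoms in which the bonds change, at the saddle point of `[H]/N=C\C(C)=[C:9](/[NH2:4])[N:8](C)C>>[H]/N=C\[C-](C)/[C:9](=[N:4]\[H])[NH+:8](C)C`, is made up of N8, C9, N4 and H4. In the reactant, C9 carries two nitrogens. N4 bears two hydrogens, one of them H4, and N8 bears two methyl groups. C9 is also double-bonded to a carbon that carries a methyl group. In the product, the former H4 sits on N8, so N8-H4 forms and N4-H4 breaks. In the same step C9-N4 rises to a double bond, and the double bond between C9 and the methyl-bearing carbon drops to a single bond. The product as drawn has two formal charges: a plus on N8 and a minus on the carbon next to C9.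

What does the climb to this saddle point cost, what separates the two ends of the path, and how far do these energies differ from one level to another? The saddle point and the minima on both sides were optimised at B3LYP-D3(BJ)/def2-SVP, and every other level is a single point on those geometries.

The level is B3LYP-D3(BJ)/def2-SVP in the gas phase and the energies are given in electronic energy, unless something else is named; a barrier is counted from the minimum at the reactant end of the path. The calculation finds a barrier of 44.0 kcal/mol in electronic energy above the minimum at the reactant end of the path at B3LYP-D3(BJ)/def2-SVP in the gas phase. The first single point yields a barrier of 43.8 kcal/mol in electronic energy above the minimum at the reactant end of the path at M06-2X/def2-TZVP//B3LYP-D3(BJ)/def2-SVP in the gas phase. The second single point yields a barrier of 43.8 kcal/mol in electronic energy above the minimum at the reactant end of the path at ωB97M-V/def2-TZVP//B3LYP-D3(BJ)/def2-SVP in the gas phase.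

Now the two ends of the path. The optimised minima are separated by a reaction energy of 36.9 kcal/mol in electronic energy between the minima at the two ends of the path at B3LYP-D3(BJ)/def2-SVP in the gas phase. The first single point puts there a reaction energy of 34.5 kcal/mol in electronic energy between the minima at the two ends of the path at M06-2X/def2-TZVP//B3LYP-D3(BJ)/def2-SVP in the gas phase. The second single point puts there a reaction energy of 34.5 kcal/mol in electronic energy between the minima at the two ends of the path at ωB97M-V/def2-TZVP//B3LYP-D3(BJ)/def2-SVP in the gas phase.

How far does each single point stand from the geometry's own level for the barrier? Going from B3LYP-D3(BJ)/def2-SVP to M06-2X/def2-TZVP//B3LYP-D3(BJ)/def2-SVP, in electronic energy in the gas phase, moves the barrier, counted from the minimum at the reactant end of the path, by 0.2 kcal/mol, which counts as about the same. For the second single point, going from B3LYP-D3(BJ)/def2-SVP to ωB97M-V/def2-TZVP//B3LYP-D3(BJ)/def2-SVP, in electronic energy in the gas phase, moves the barrier, counted from the minimum at the reactant end of the path, by 0.3 kcal/mol, which counts as about the same.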